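`C[C:7]1=[C:6](C2CCC2)[C@H:1]2CC[C@@H:9]1[C:5]2=[O:4]`

You have two bonds to watch in this step, C1-C5 and C9-C5, so look at them in the drawing: `C[C:7]1=[C:6](C2CCC2)[C@H:1]2CC[C@@H:9]1[C:5]2=[O:4]>>C[C:7]1=[CH:9]CC[CH:1]=[C:6]1C1CCC1.[C-:5]#[O+:4]`. Both have to break, and you make no new bond between atoms that were unbonded. As drawn, from left to right, this step is a cheletropic loss of carbon monoxide from a cyclic ketone to a diene.

Now read what sits around them. C5 carries O4 and forms a one-atom bridge between C1 and C9. C6 bears the cyclobutyl group, and C7 bears a methyl group. Between the reactant and the six-membered ring of the product, C1-C6 rises to a double bond, C7-C9 rises to a double bond, and C6-C7 drops to a single bond, while in the departing carbon monoxide C5-O4 rises to a triple bond.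

So what is open? Do C1-C5 and C9-C5 let go one at a time, or both at once? Along the path C9-C5 and C1-C5 change together, and along the path the bonds change in one stage.

How far have they stretched at the saddle point? The stretching begins from a C1-C5 distance of 1.54 Å at the reactant end of the path and a C9-C5 distance of 1.54 Å. The optimised saddle point has lengths of 2.07 Å for C1-C5 and 2.11 Å for C9-C5 at the transition state.

And how far has the bonding changed? One convention is needed here: bond orders are Wiberg bond orders in the IAO basis and charges are IAO charges, at B3LYP-D3(BJ)/def2-SVP. The two breaking bonds show a bond order of 0.41 for C1-C5 at the transition state and a bond order of 0.39 for C9-C5. Around the ring you find a bond order of 1.36 for C1-C6, a bond order of 1.37 for C7-C9 and a bond order of 1.34 for C6-C7. The departing unit has a bond order of 2.20 for C5-O4.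

Can you put that on a scale from reactant to product? C1-C5 has covered 55% of the way to its product bond order, and C9-C5 has covered 58% of the way to its product bond order. C9-C5 and C1-C5 are about equally far along at the transition state, and the calculation puts a synchronicity of 0.98 at the transition state on the pair. Where does that place the saddle point on the path? This is a central transition state.

What happens to the carbon that leaves? Follow C5: the calculation has C5 with a charge of 0.40 e at the reactant end of the path, and then C5 with a charge of 0.18 e at the transition state.

What motion carries the molecule across? The saddle point has a single imaginary frequency of 492i cm-1, and of the stretching of the two breaking bonds in the imaginary mode, C1-C5 makes up 54%.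

Now, how high is the climb? Fix the terms: energies are given in electronic energy at ωB97M-V/def2-TZVP//B3LYP-D3(BJ)/def2-SVP in the gas phase and a barrier is counted from the minimum at the reactant end of the path, unless something else is named. For this step the calculation gives a barrier of 40.4 kcal/mol in electronic energy above the minimum at the reactant end of the path at ωB97M-V/def2-TZVP//B3LYP-D3(BJ)/def2-SVP in the gas phase.

And where does the step end, with the diene and carbon monoxide apart? You arrive at a reaction energy of 7.6 kcal/mol in electronic energy between the minima at the two ends of the path at ωB97M-V/def2-TZVP//B3LYP-D3(BJ)/def2-SVP in the gas phase.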